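Consider the fragmentation `C=[C:4](C)[C:9](C)=[C:5](N)[NH2:2]>>C[C:9]#[C:5]N.C=[C:4](C)[NH2:2]`, in which one molecule gives two. How high is the barrier, and which of the two bonds to the migrating nitrogen, C4-N2 or C5-N2, is further along at the transition state? The convention for the answer: what follows is electronic energy at B3LYP-D3/TZVP in the gas phase wherever nothing else is named, with each barrier counted from the reactant as the data set optimised it on its own. The energies are the RGD1 data set's own, at B3LYP-D3/TZVP; the set assigned the saddle point to this reaction with a trained classifier and reports no path followed from it at a DFT level; bond orders and charges are ours, at B3LYP-D3(BJ)/def2-SVP on the data set's geometries.

Which bonds change? In the reactant, C9 holds C4 by a single bond and C5 by a double bond, and C5 bears two amino groups, one of them N2. In the products, N2 sits on C4, while C9 and C5 share a triple bond in the other molecule. So C4-N2 forms, C9-C4 breaks and C5-N2 breaks. The link between C5 and C9 rises to a triple bond.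

What shape does the saddle point take? The four labelled atoms are joined in a row in the reactant: C4 to C9, C9 to C5, C5 to N2. The new bond closes this row, so the reacting atoms form a ring of four atoms.

How do the ring bonds stand at the saddle point? For the distances the calculation gives lengths of 1.54 Å for C4-N2 and 2.06 Å for C9-C4 and 1.53 Å for C5-N2 at the transition state.

How are the bonds to be weighed? A word on terms: by bond order is meant the Wiberg bond order in the IAO basis, by charge the IAO charge, at B3LYP-D3(BJ)/def2-SVP on the data set's geometries. For the nitrogen's two bonds the calculation gives a C4-N2 bond order of 0.84 at the transition state and a C5-N2 bond order of 0.81. The carbon-carbon bond that breaks shows a C9-C4 bond order of 0.42, and the one that remains shows a C5-C9 bond order of 1.86.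

How far has each bond come, counted as its share of the change between reactant and products? For the nitrogen's two bonds: C4-N2 stands at 74% of its change in bond order, and C5-N2 stands at 27% of its change in bond order. For the carbon-carbon bond, C9-C4 stands at 60% of its change in bond order.

Which of the two nitrogen bonds is further along, then? By these shares, at the transition state, C5-N2 is less advanced than C4-N2.

Where does the transition state lie as a whole? The calculation finds that on average the three forming and breaking bonds stand at 54% of their change in bond order at the transition state, and this is a central transition state.

How high is the barrier? For the forward step the calculation gives a barrier of 93.3 kcal/mol in electronic energy at B3LYP-D3/TZVP in the gas phase (above the reactant as the data set optimised it on its own).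

What does the step cost or return overall? The calculation gives a reaction energy of 38.8 kcal/mol in electronic energy at B3LYP-D3/TZVP in the gas phase (between the molecules of the two sides, each as the data set optimised it on its own).

And the way back, from two molecules to one? For that direction the calculation gives a 54.4 kcal/mol reverse barrier in electronic energy at B3LYP-D3/TZVP in the gas phase (above the separate products, each as the data set optimised it on its own).

In short: a barrier of 93.3 kcal/mol in electronic energy at B3LYP-D3/TZVP in the gas phase (above the reactant as the data set optimised it on its own); C4-N2 further along than C5-N2 at the transition state.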